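A: Our step is `C/[N:8]=[CH:6]/[O:2][c:3]1ncc(-c2ccc(C#N)cc2)cn1>>C[N:8]([CH:6]=[O:2])[c:3]1ncc(-c2ccc(C#N)cc2)cn1`. The forecaster pictured the lone pair of N8 attacking ring carbon C3 with the bond from C3 to O2 loosening.

B: What name does the step go by?

A: The step drawn here, read from left to right, is a Chapman rearrangement.

B: What should ring carbon C3 look like on the way?

A: The forecaster reasoned that C3 would become partly tetrahedral with negative charge spread onto the two ring nitrogens beside it.

B: Would the substituents help or hinder?

A: The forecaster argued that the two ring nitrogens and the cyanophenyl group para to C3 would leave the ring short of electrons, and that the ring would accept the incoming nitrogen readily. The methyl on N8 was thought to be a mild donor that would leave the attack unhindered.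

B: And the shape of the transition state?

A: The forecaster thought the driving force would pull it toward the reactant side. The forecaster reasoned that the cyclic array of N8, C6, O2 and C3 would force both bonds to C3 to be long at once and would keep the transition state near the middle. The forecaster concluded that it should be central with C3-N8 and C3-O2 both stretched beyond normal single-bond lengths.

B: And the height?

A: The forecaster judged that the cyclic geometry would make the step demanding. It expected the activated ring to bring the barrier down all the same.

B: Now the calculation. What does the saddle point look like?

A: The calculation locates one with a single imaginary frequency of 478i cm-1. Of the stretching of the two forming and breaking bonds in the imaginary mode, C3-N8 makes up 52%.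

B: Take the breaking bond.

A: The optimised geometries have C3-O2 measuring 1.37 Å at the reactant end of the path and C3-O2 measuring 1.62 Å at the transition state. The forecast of 1.85 Å for C3-O2 turned out 0.23 Å too long.

B: And the forming bond?

A: Here the path gives C3-N8 measuring 1.40 Å at the product end of the path and C3-N8 measuring 1.77 Å at the transition state. The forecast of 1.95 Å for C3-N8 turned out 0.18 Å too long.

B: What can be said of the electrons?

A: One convention for that: the bond orders are of Wiberg's kind, in the IAO basis and the charges are IAO charges, at B3LYP-D3(BJ)/def2-SVP. Atom N8 carries a charge of -0.31 e on N8 at the reactant end of the path and a charge of -0.19 e on N8 at the transition state. Atom O2 carries a charge of -0.30 e on O2 at the reactant end of the path and a charge of -0.35 e on O2 at the transition state.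

B: What of the chain between O2 and N8?

A: The saddle point has a bond order of 1.27 for O2-C6 and a bond order of 1.61 for C6-N8.

B: How far have the two bonds at C3 come?

A: Their values are a bond order of 0.53 for C3-N8 and a bond order of 0.62 for C3-O2. C3-N8 has covered 48% of the way to its product bond order, and C3-O2 has covered 37% of the way to its product bond order. On average the two forming and breaking bonds stand at 43% of their change in bond order. The same geometry has a synchronicity of 0.87 at the transition state. The blind forecast that the transition state would be central holds: this is a central transition state.

B: What about the energies?

A: On those, here the level is ωB97M-V/def2-TZVP//B3LYP-D3(BJ)/def2-SVP in the gas phase, energies are told in electronic energy and a barrier is measured from the minimum at the reactant end of the path, save where something else is named. The step as a whole has a reaction energy of -16.5 kcal/mol in electronic energy between the minima at the two ends of the path at ωB97M-V/def2-TZVP//B3LYP-D3(BJ)/def2-SVP in the gas phase. The calculation gives a barrier that comes to 33.6 kcal/mol in electronic energy above the minimum at the reactant end of the path at ωB97M-V/def2-TZVP//B3LYP-D3(BJ)/def2-SVP in the gas phase. The blind forecast of 30.0 kcal/mol for the barrier in electronic energy above the minimum at the reactant end of the path at ωB97M-V/def2-TZVP//B3LYP-D3(BJ)/def2-SVP in the gas phase turned out 3.6 kcal/mol too low.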